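Student: In this rearrangement the methoxy group and the hydrazine nitrogen swap carbons, so how do I follow that along the path?

Start at the reactant end, with every bond still as drawn. The reactant is `C[O:7][C:8](C)(C)[CH2:2][N:4](C)N`. Read it slowly. O7 carries a methyl group and is bonded to C8. C8 holds two methyl groups of its own and is bonded to C2, a methylene carbon. C2 in turn is bonded to N4, and N4 carries a methyl group and an amino group. Now read the product, `C[O:7][CH2:2][C:8](C)(C)[N:4](C)N`. The link between C2 and C8 is still there, but O7 now stands on C2 and N4 stands on C8. The two groups have traded places across one carbon-carbon bond.

That gives the list of changes. C8-O7 breaks and C2-N4 breaks. C8-N4 forms and C2-O7 forms. The reacting atoms O7, C8, C2 and N4 make up a ring of four atoms at the transition state.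

Three things are open. Where on the path does the transition state lie? Where do the four bonds stand there? And do the events at C8 and those at C2 come at one moment or in sequence?

Two conventions are needed for what comes next. On the bonds, by bond order is meant the Wiberg bond order in the IAO basis, by charge the IAO charge. On the energies, the level is B3LYP-D3(BJ)/def2-SVP in the gas phase and the energies are given in electronic energy, unless something else is named; a barrier is counted from the minimum at the reactant end of the path.

Walk up to the top and look at each carbon in turn, asking what C8 still holds of O7, what it already holds of N4, and the same for C2 with its two partners. In the calculation, at 51% of the stretch of the path in which the bonds change the electronic energy at B3LYP-D3(BJ)/def2-SVP in the gas phase is 78.5 kcal/mol above the minimum at the reactant end of the path, with C8-N4 at 1.73 Å (bond order 0.61), C2-O7 at 2.28 Å (0.12), C8-O7 at 2.39 Å (0.09), C2-N4 at 1.58 Å (0.77). As for the location of the saddle point, the transition state comes at 52% of the stretch of the path in which the bonds change.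

How high is that, as a barrier? The path itself has a barrier in electronic energy above the minimum at the reactant end of the path at B3LYP-D3(BJ)/def2-SVP in the gas phase that comes to 78.5 kcal/mol. A second treatment on the same geometries yields a barrier in electronic energy above the minimum at the reactant end of the path at ωB97M-V/def2-TZVP//B3LYP-D3(BJ)/def2-SVP in the gas phase that comes to 78.7 kcal/mol.

Now the question of sequence. Compare the oxygen's departure from C8 with its arrival at C2: along the path C8-O7 changes before C2-O7. Then compare the nitrogen's arrival at C8 with its departure from C2: along the path C8-N4 changes before C2-N4.

Finally go on to the product end and look at C2, at what remains of its link to N4 and at how close O7 has come. Computed there, at 97% of the stretch of the path in which the bonds change the electronic energy at B3LYP-D3(BJ)/def2-SVP in the gas phase is 27.6 kcal/mol above the minimum at the reactant end of the path, with C8-N4 at 1.51 Å (bond order 0.91), C2-O7 at 1.61 Å (0.83), C8-O7 at 2.47 Å (0.01), C2-N4 at 2.15 Å (0.08).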